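The reactant end of the path holds two separate molecules, the diazo compound `[CH2:9]=[N+:6]=[N-:5]` and the alkyne `C[C:2]#[C:4]c1cccc(C(F)(F)F)c1`. On the diazo side, the methylene carbon C9 is double-bonded to N6, which carries the formal positive charge, and N6 is double-bonded to the terminal N5, which carries the formal negative charge. On the alkyne side, C2 and C4 share a triple bond. C2 bears a methyl group, and C4 bears a benzene ring with a trifluoromethyl group in the meta position. Written with its labels, the change is `[CH2:9]=[N+:6]=[N-:5].C[C:2]#[C:4]c1cccc(C(F)(F)F)c1>>C[C:2]1=[C:4](c2cccc(C(F)(F)F)c2)[CH2:9][N:6]=[N:5]1`.

The step drawn here, read from left to right, is a 1,3-dipolar cycloaddition of a diazo compound to an alkyne.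

Comparing the two sides atom by atom, two bonds form, C9-C4 and N5-C2. The methylene carbon ends up bonded to the aryl-bearing carbon, and the terminal nitrogen to the methyl-bearing carbon. These two bonds close a ring of five atoms, running C2, C4, C9, N6, N5. In this ring C9-N6 drops to a single bond, and C2 and C4 are joined by a double bond. C9 stays a methylene carbon, now with a single bond to each ring neighbour.

Two conventions apply from here on. Unless the sentence names something else, read every energy as electronic energy at B3LYP-D3(BJ)/def2-SVP in the gas phase and every barrier as measured from the complex of the two partners. By bond order is meant the Wiberg bond order in the IAO basis.

How high is the barrier on the way to this ring? The calculation arrives at a barrier that comes to 20.9 kcal/mol in electronic energy above the complex of the two partners at B3LYP-D3(BJ)/def2-SVP in the gas phase. Beside it stands a barrier that comes to 22.0 kcal/mol in electronic energy above the complex of the two partners at ωB97M-V/def2-TZVP//B3LYP-D3(BJ)/def2-SVP in the gas phase.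

Where on the path does the transition state lie? The transition state lies at 32% of the stretch of the path in which the bonds change. At that point the reacting atoms C2, C4, C9, N6 and N5 form a ring of five atoms. The distances to read there belong to C9-C4 and N5-C2. Here the point at 32% of the stretch of the path in which the bonds change has an electronic energy at B3LYP-D3(BJ)/def2-SVP in the gas phase of 20.9 kcal/mol above the complex of the two partners, with 2.26 Å for C9-C4 (bond order 0.30), 2.30 Å for N5-C2 (0.26).

How far have the bond changes come at the transition state? Judged by how far the bond changes have come at the transition state, 26% on average (under 40% early, over 60% late), the transition state is early; the per cent of the stretch says where it lies on the way, which is another measure. Along the path the bonds change in one stage.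

Then the same two bonds, C9-C4 and N5-C2, are read once more: the point at 97% of the stretch of the path in which the bonds change has an electronic energy at B3LYP-D3(BJ)/def2-SVP in the gas phase of 33.8 kcal/mol below the complex of the two partners, with 1.54 Å for C9-C4 (bond order 0.98), 1.57 Å for N5-C2 (0.99). From the point at 97% of that stretch the energy has 13.8 kcal/mol yet to fall to the minimum at the product end of the path. The step has a reaction energy that comes to -47.6 kcal/mol in electronic energy between the minima at the two ends of the path at B3LYP-D3(BJ)/def2-SVP in the gas phase.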